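A: The step as drawn is `c1(n2c(c(cn2)C(N)=O)[n:7]nc1C(=O)CC)CC.[CH3:6][Cl:9]>>n12c(CC)c(n[n+:7](c2c(C(=O)N)cn1)[CH3:6])C(CC)=O.[Cl-:9]`. N7 is a ring nitrogen with no substituent. Its neighbours are a second ring nitrogen and the fusion carbon, and the next carbon along the five-membered ring carries the amide group. The second ring nitrogen is bonded to the ring carbon that bears the ketone group. C6 carries three hydrogens and Cl9.

B: And which bonds change?

A: N7-C6 forms and C6-Cl9 breaks. In the product N7 bears the methyl group and a positive formal charge, and Cl9 stands alone as chloride.

In kind, the step is a halide displacement at carbon by a pyridine-type ring nitrogen.

B: How large is the barrier, and how many numbers can that one saddle point carry?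

A: For the convention, the zero is the separate molecules, in gas-phase electronic energy, except where stated. A neural network potential named OrbMol v2 yielded coordinates and energies. This step carries a 39.4 kcal/mol barrier above the isolated molecules, in electronic energy. The barrier rests on a single starting conformer.

B: What does the treatment of low modes after Grimme do?

A: Each vibration's entropy lies between that of a harmonic oscillator and that of a free rotor, and the softer the vibration, the closer to the rotor, while zero-point energy and enthalpy stay harmonic.

B: And the number for that kind of energy?

A: Next comes a 52.0 kcal/mol barrier above the separated molecules, in free energy (Grimme's treatment of low modes, at 298 K and 1 atm). The barrier measured from the isolated molecules rises by 12.6 kcal/mol once free energy is used instead of electronic energy.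

B: From where else can the barrier be counted?

A: The step also carries a 43.2 kcal/mol barrier above the complex of both partners, in electronic energy. From the complex of the two partners the electronic barrier is 3.8 kcal/mol higher than from the isolated molecules.

B: And in free energy?

A: There the step carries a 45.6 kcal/mol barrier above the complex of the two partners, in free energy. The potential was built to copy ωB97M-V in def2-TZVPD.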